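Let us start with what is on the board: `C[N:1]=[N+:6]=[N-:2]` and `COC[C:8]1=[CH:3]CCC1`. In the chain of three nitrogens a methyl group sits on N1, N6 stands in the middle with a formal positive charge, and N2 at the other end carries a formal negative charge and no group at all. The second molecule has a ring of five atoms with one double bond, C8-C3. C8 bears the methoxymethyl group and has no hydrogen. C3 bears one hydrogen, and its other neighbour is a ring methylene. So the two ends of the double bond look different, and the two ends of the nitrogen chain look different too.

Two new bonds must form, one from each end of the chain, and two pairings are open to us. Along the methoxymethyl-bearing carbon at substituted nitrogen path, drawn as `C[N:1]=[N+:6]=[N-:2].COC[C:8]1=[CH:3]CCC1>>COC[C@:8]12CCC[C@H:3]1[N:2]=[N:6][N:1]2C`, N1-C8 forms and N2-C3 forms. Along the methoxymethyl-bearing carbon at terminal nitrogen path, drawn as `C[N:1]=[N+:6]=[N-:2].COC[C:8]1=[CH:3]CCC1>>COC[C@@:8]12CCC[C@@H:3]1[N:1](C)[N:6]=[N:2]2`, N1-C3 forms and N2-C8 forms. On either path C8-C3 drops to a single bond and N1-N6 drops to a single bond, and the reacting atoms form a ring of five atoms at the transition state.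

Before any numbers, we turn to a forecaster who saw only these structures. The forecaster reasoned that the filled orbital of the alkene would carry its larger lobe on C3. It reasoned, mistakenly, that the empty orbital of the azide would be concentrated on N1, when in fact that orbital is larger on the terminal nitrogen, N2. On that mistaken premise, the forecaster thought that the lobes on C3 and N1 should come together and leave C8 to bond with N2. The forecaster argued that a methyl group on N1 would press against the methoxymethyl group at C8. The forecaster expected that the methoxymethyl-bearing carbon at terminal nitrogen path would have the lower barrier.

The setting, unless another is named: electronic energy, ωB97M-V/def2-TZVP//B3LYP-D3(BJ)/def2-SVP, the gas phase, with a barrier measured from the separated molecules. The blind forecast that the methoxymethyl-bearing carbon at terminal nitrogen path would have the lower barrier does not hold: the barrier in electronic energy above the separated molecules at ωB97M-V/def2-TZVP//B3LYP-D3(BJ)/def2-SVP in the gas phase on the methoxymethyl-bearing carbon at substituted nitrogen path, 17.8 kcal/mol, and that on the methoxymethyl-bearing carbon at terminal nitrogen path, 18.2 kcal/mol, are about the same.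

Now we follow each path to its saddle point. By bond order is meant the Wiberg bond order in the IAO basis, at B3LYP-D3(BJ)/def2-SVP. Where do the two new bonds stand on the path with the methyl-bearing nitrogen at C8? N2-C3 at the transition state of the methoxymethyl-bearing carbon at substituted nitrogen path, 2.15 Å, is shorter than N1-C8, 2.20 Å. Turning to how far each has come, N1-C8 has made 30% of its change in bond order at the transition state of the methoxymethyl-bearing carbon at substituted nitrogen path, while N2-C3 has made 35% of its change in bond order.

We move across the board to the other pairing. There, N1-C3 at the transition state of the methoxymethyl-bearing carbon at terminal nitrogen path, 2.19 Å, and N2-C8, 2.17 Å, are about the same. How far have these two come? N1-C3 has made 31% of its change in bond order at the transition state of the methoxymethyl-bearing carbon at terminal nitrogen path, while N2-C8 has made 33% of its change in bond order. Setting the two saddle points side by side, the transition state is early in both paths.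

Now we write the two barriers next to each other. The barrier in electronic energy above the separated molecules at ωB97M-V/def2-TZVP//B3LYP-D3(BJ)/def2-SVP in the gas phase of the methoxymethyl-bearing carbon at terminal nitrogen path and that of the methoxymethyl-bearing carbon at substituted nitrogen path lie 0.4 kcal/mol apart, which counts as about the same. The methoxymethyl-bearing carbon at substituted nitrogen path and the methoxymethyl-bearing carbon at terminal nitrogen path lie too close to name a winner.

Beyond the saddle points lie the two products, `COC[C@]12CCC[C@H]1N=NN2C` and `COC[C@@]12CCC[C@@H]1N(C)N=N2`. For this pair, the reaction energy in electronic energy between the separate, relaxed molecules of the two sides at ωB97M-V/def2-TZVP//B3LYP-D3(BJ)/def2-SVP in the gas phase on the methoxymethyl-bearing carbon at substituted nitrogen path, -35.2 kcal/mol, is higher than that on the methoxymethyl-bearing carbon at terminal nitrogen path, -36.4 kcal/mol.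

To close, we write down the barriers at the level of the geometries: the barrier in electronic energy above the separated molecules at B3LYP-D3(BJ)/def2-SVP in the gas phase on the methoxymethyl-bearing carbon at substituted nitrogen path, 11.4 kcal/mol, and that on the methoxymethyl-bearing carbon at terminal nitrogen path, 11.7 kcal/mol, are about the same.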